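Let us put the reactant `[H]/N=C\[C:4](C)([CH:3]=O)[CH:2]=[CH2:5]` on the board and read off what hangs where. C4 is a quaternary carbon. It carries a methyl group, the carbon of an imine group, the formyl carbon C3 and the vinyl carbon C2, whose partner is the terminal methylene C5. In the product `[H]/N=C\[C:4](C)=[CH:2]\[CH2:5][CH:3]=O` the formyl group sits on C5.

The bookkeeping is short. C4-C3 breaks. C5-C3 forms. C4-C2 rises to a double bond, and C5-C2 drops to a single bond. At the transition state the reacting atoms C3, C4, C2 and C5 form a ring of four atoms. We are looking at a formyl group that moves from one end of a three-carbon unit to the other.

What would one say from the structures alone? The forecaster reasoned that a shift of this kind is orbitally disfavoured and should not run as a tight cycle. It expected the old bond to stretch well in advance of any real contact at the new one. The forecaster argued that both pieces left by such a cleavage would be stable radicals, an acyl-type centre and an allylic centre conjugated with the imine. It pictured the formyl carbon swinging over only once the old bond was essentially gone, so that the path would run in two stages through one saddle. The saddle was expected in the middle of the overall change. The forecaster thought that the conjugated product would bring the barrier down somewhat, while the homolytic character of the cleavage would keep the cost up.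

Now we walk the path, and we need two conventions. For the energies, unless something else is named, an energy here is an electronic energy at B3LYP-D3(BJ)/def2-SVP in the gas phase, and a barrier is counted from the minimum at the reactant end of the path. For the bonds, bond orders are Wiberg bond orders in the IAO basis.

We start at the reactant end and look at the two distances from C3. 1% into the stretch of the path in which the bonds change, the electronic energy at B3LYP-D3(BJ)/def2-SVP in the gas phase stands at 13.4 kcal/mol above the minimum at the reactant end of the path; C5-C3 is 2.66 Å long (bond order 0.05), C4-C3 is 1.59 Å long (0.87).

Where does the top of the path come? For this migration the calculation gives a 45.1 kcal/mol barrier in electronic energy above the minimum at the reactant end of the path at B3LYP-D3(BJ)/def2-SVP in the gas phase. Single points on the same geometries give a 49.7 kcal/mol barrier in electronic energy above the minimum at the reactant end of the path at ωB97M-V/def2-TZVP//B3LYP-D3(BJ)/def2-SVP in the gas phase. On the height, the blind forecast of 43.0 kcal/mol for the barrier in electronic energy above the minimum at the reactant end of the path at B3LYP-D3(BJ)/def2-SVP in the gas phase lies 2.1 kcal/mol under the calculated value.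

Next, the location of that top among the bond changes. The blind forecast that the transition state would be central holds: judged by how far the bond changes have come, the transition state is central.

Which of the two bonds to C3 moves when? The forecast that C4-C3 would change before C5-C3 along the path holds: along the path C4-C3 changes before C5-C3.

We go on past the top and look at the same two distances on the product side. 76% into the stretch of the path in which the bonds change, the electronic energy at B3LYP-D3(BJ)/def2-SVP in the gas phase stands at 26.6 kcal/mol above the minimum at the reactant end of the path; C5-C3 is 1.70 Å long (bond order 0.80), C4-C3 is 2.43 Å long (0.10).

That leaves the shape of the profile as a whole: the blind forecast that the path would run in two stages does not hold: the path has a single stage.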